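A: Start with the drawing, `Fc1cccc(/[CH:2]=[CH:7]/[CH2:4][O:6][CH:8]=[CH2:3])c1`. C2 carries the fluorinated aryl ring, with the fluorine meta to the side chain. C2 is doubly bonded to C7, and C7 is joined to the methylene C4. C4 hangs on the ether oxygen O6, and O6 bears a vinyl group, C8 and its terminal methylene C3.

B: And the product?

A: `Fc1cccc([C@@H:2]([CH2:3][CH:8]=[O:6])[CH:7]=[CH2:4])c1`. C2 is now a stereocentre that still bears the ring. C3-C2 forms and O6-C4 breaks. C8-O6 rises to a double bond, which gives the aldehyde, and C4-C7 rises to a double bond, which gives the terminal vinyl group. C3-C8 drops to a single bond. C7-C2 drops to a single bond.

B: So six atoms trade bonds around a ring. Which shape does it take at the saddle point?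

A: A ring of six atoms, in the boat shape.

B: What would somebody say who had only the structures?

A: The forecaster pictured a pericyclic reorganisation through a single saddle point, so it expected one stage. The forecaster reasoned that the lone pairs on oxygen push toward the growing carbonyl group and so help the cleavage. It also thought that the aryl ring would steady partial radical or cationic character at C2. From both it expected the breaking bond to run ahead of the forming one. The saddle point was expected to be central.

B: And the height?

A: The forecaster argued that a boat suffers from eclipsing and from poorer overlap than a chair, so the barrier should exceed a usual chair value. The forecaster thought the aryl group would take a little of that back.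

B: Then walk the path. Conventions, please.

A: For the energies, unless something else is named, an energy here is an electronic energy at B3LYP-D3(BJ)/def2-SVP in the gas phase, and a barrier is counted from the minimum at the reactant end of the path. For the bonds, the bond orders are of Wiberg's kind, in the IAO basis.

B: Where do the two sigma bonds stand at the top?

A: Look at the gap between C3 and C2 and at the stretched ether bond: 42% into the stretch of the path in which the bonds change, the electronic energy at B3LYP-D3(BJ)/def2-SVP in the gas phase stands at 30.6 kcal/mol above the minimum at the reactant end of the path; C3-C2 is 2.46 Å long (bond order 0.27), O6-C4 is 2.05 Å long (0.33).

B: That is the summit itself?

A: Yes, the climb comes out as a 30.6 kcal/mol barrier in electronic energy above the minimum at the reactant end of the path at B3LYP-D3(BJ)/def2-SVP in the gas phase. A single point on the same geometry yields a 37.1 kcal/mol barrier in electronic energy above the minimum at the reactant end of the path at ωB97M-V/def2-TZVP//B3LYP-D3(BJ)/def2-SVP in the gas phase.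

B: How does the estimate of the height compare?

A: The blind forecast of 32.0 kcal/mol for the barrier in electronic energy above the minimum at the reactant end of the path at B3LYP-D3(BJ)/def2-SVP in the gas phase came out 1.4 kcal/mol too high, which counts as a hit.

B: And the place of the summit among the bond changes?

A: On that score, the blind forecast that the transition state would be central holds: judged by how far the bond changes have come, the transition state is central.

B: Go on toward the product. What is there to watch?

A: The same two distances, and what remains of the bond order between oxygen and its former methylene: 73% into the stretch of the path in which the bonds change, the electronic energy at B3LYP-D3(BJ)/def2-SVP in the gas phase stands at 21.9 kcal/mol above the minimum at the reactant end of the path; C3-C2 is 2.08 Å long (bond order 0.63), O6-C4 is 2.36 Å long (0.08).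

B: The sequence, then?

A: The blind forecast that O6-C4 would change before C3-C2 along the path holds: along the path C3-C2 lags behind O6-C4.

B: Is there any pause between the two events?

A: As to the form of the path, the forecast that the path would run in one stage holds: along the path the bonds change in one stage.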